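In `C[S@@:8](=[O:3])[C@@:1]1(Cc2ccccc2)CC[CH2:9]1>>C[S:8][OH:3].c1ccc(C[C:1]2=[CH:9]CC2)cc1`, three bonds are made or broken: H9-O3 forms, H9-C9 breaks and C1-S8 breaks. As drawn, from left to right, this step is a sulfoxide syn elimination. The reactant `C[S@@](=O)C1(Cc2ccccc2)CCC1` is a methyl sulfoxide attached to a carbon of a four-membered carbocycle. That ring carbon, C1, carries four groups: the sulfur S8, a benzyl group and two ring neighbours, one of them C9 and the other a ring methylene. C9 is a methylene as well, and H9 is one of its two hydrogens. S8 bears the methyl group and O3, and is drawn as a stereocentre. Two molecules stand on the product side. One is `C[S:8][OH:3]`, methanesulfenic acid, in which S8 carries the methyl group and O3, and O3 carries the former H9; the sulfur-oxygen bond, drawn double in the reactant, is drawn single here. The other is `[CH:9]1=[C:1](Cc2ccccc2)CC1`, a benzyl-substituted cyclobutene, in which C9-C1 rises to a double bond. In this alkene, C1 bears the benzyl group and C9 bears one hydrogen. Neither product is drawn with a stereocentre. Both levels are run on one set of geometries, from B3LYP-D3(BJ)/def2-SVP; by reaction energy is meant the difference between the separate, relaxed molecules of the two sides; the energies are electronic, in the gas phase. At B3LYP-D3(BJ)/def2-SVP this step's reaction energy is 17.7 kcal/mol; at B3LYP-D3(BJ)/def2-TZVP it is 22.6 kcal/mol: the reaction energy shifts by +4.9 kcal/mol. Over 87 counted steps of this class, the same change of level shifts the reaction energy by +5.3 kcal/mol in the median, by +2.9 kcal/mol to +6.2 kcal/mol in eight of ten; among those counted, this step lies inside that span. For a further step of this class, the reaction energy at B3LYP-D3(BJ)/def2-TZVP is estimated as the one at B3LYP-D3(BJ)/def2-SVP plus 5.3 kcal/mol, allowing 2.4 kcal/mol, as far as that span reaches from the median; what the margin covers is the shift's spread among the counted steps, not the error of either level. Applied to this step, the rule turns 17.7 kcal/mol into 23.0 kcal/mol (plus 5.3 kcal/mol), against 22.6 kcal/mol at B3LYP-D3(BJ)/def2-TZVP, 0.4 kcal/mol away, inside the margin.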